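Which bonds must be made and broken in `C[C:1](C)=[CH:7]N.C=[C:8](C)[NH:4]N>>C=[C:8](C)[C:1](C)(C)[C@H:7](N)[NH:4]N`? C8-C1 forms and N4-C7 forms, N4-C8 breaks, and C1-C7 drops to a single bond. What else does the drawing settle? C8 keeps its methyl group and its methylene end, and exchanges N4 for C1 as a neighbour. C7 keeps its amino group and takes on N4, while C1 keeps both of its methyl groups. The second nitrogen stays attached to N4 on both sides of the arrow.

Where do these changes meet? At the saddle point, C1, C7, N4 and C8 form a ring of four atoms. Before any energy can be trusted, its terms have to be known. The level is B3LYP-D3(BJ)/def2-SVP in the gas phase and the energies are given in electronic energy, unless something else is named; a barrier is counted from the separated molecules. The saddle point and the minima on both sides were optimised at B3LYP-D3(BJ)/def2-SVP, and every other level is a single point on those geometries.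

What has to be known about a barrier quoted for this step? Its level, and how far the number differs at another level. Which way does each shift go, and by how much? Take the level that shares its basis set with the geometry's own level. Set against B3LYP-D3(BJ)/def2-SVP, B3LYP/def2-SVP//B3LYP-D3(BJ)/def2-SVP raises the barrier, counted from the separated molecules, by 10.3 kcal/mol, both in electronic energy in the gas phase. The remaining level differs in both functional and basis set. Set against B3LYP-D3(BJ)/def2-SVP, M06-2X/def2-TZVP//B3LYP-D3(BJ)/def2-SVP raises the barrier, counted from the separated molecules, by 3.2 kcal/mol, both in electronic energy in the gas phase.

That leaves the barriers themselves: how high does the saddle point stand at each level? On the geometries optimised at B3LYP-D3(BJ)/def2-SVP, the saddle point's and those of the minima on both sides, the barrier in electronic energy above the separated molecules in the gas phase comes to 57.1 kcal/mol at B3LYP-D3(BJ)/def2-SVP, 67.4 kcal/mol at B3LYP/def2-SVP and 60.3 kcal/mol at M06-2X/def2-TZVP.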